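What are the barrier and the lengths of the two changing bonds at the saddle point for the step `C[C@@H]1CC[N:6](CCC[CH2:1][Br:8])[C@]12[C@H]1C[C@@H]3C[C@@H](C[C@H]2C3)C1>>C[C@@H]1CC[N@@+:6]2(CCC[CH2:1]2)[C@]12[C@H]1C[C@@H]3C[C@@H](C[C@H]2C3)C1.[Br-:8]`? The forecaster could see the drawn structures, the bonds that change, the level and the medium; it could see no number of the calculation.

The step is a displacement of bromide by an amine of the same chain, which closes a ring. In the reactant, N6 carries a chain of four carbons, and the terminal carbon C1 bears Br8. In the product, N6 carries a positive formal charge and Br8 is a bromide anion. N6-C1 forms and C1-Br8 breaks.

The forecaster reasoned that a neutral molecule giving a cation and an anion would separate charge. It concluded that the transition state should be late and the barrier should reflect that cost. The forecaster thought that the tether on the nucleophile would help. It also expected the three alkyl groups on nitrogen to help. The forecaster argued that the tether should bend the approach and cost some energy. It judged that a fourth bond at N6 next to the cage would cost energy too. The polarisable cage was thought to offer some stabilisation of the developing ammonium centre. The forecaster concluded that the costs and the gains would roughly offset. At the transition state it expected a strongly stretched carbon-bromine bond. It also expected the new bond to N6 to be fairly advanced.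

The neural network potential OrbMol v2 gave energies and structures. Throughout, the zero is the minimum on the reactant side, with gas-phase electronic energy, unless noted.

For the overall step the computation yields a 10.0 kcal/mol reaction energy, between the path's two minima, with the products together as an ion pair. The step has a barrier of 27.9 kcal/mol. The blind guess of 25.0 kcal/mol for the barrier turned out 2.9 kcal/mol too low. The barrier rests on one starting conformer.

The geometries come next. GFN2-xTB gave the bond orders, of Wiberg's kind. The saddle point carries a bond order of 0.39 for N6-C1 in the transition structure and a bond order of 0.49 for C1-Br8. The product has N6-C1 measuring 1.52 Å in the path's last minimum. The optimised transition state has an N6-C1 length of 2.00 Å at the saddle. The guess of 2.05 Å for N6-C1 ended up 0.05 Å too long. Turning to the breaking bond, the reactant has C1-Br8 of length 1.95 Å at the path's reactant end, and the saddle point has a C1-Br8 length of 2.56 Å at the saddle. The guess of 2.50 Å for C1-Br8 ended up 0.06 Å too short. The potential mimics ωB97M-V with def2-TZVPD. The reaction energy is uphill only because nothing solvates the ions in the gas phase: in a polar solvent such a ring closure runs downhill, to the ammonium salt.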